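The forecaster could see the two reactants, `C/[CH:4]=[CH:9]\N` and `C[CH2:5][OH:7]`, the single product `C[C@H:4]([C@H:9](N)[OH:7])[CH2:5]C`, and the list of bonds that change. It could see no geometry of the saddle point and no number from the calculation. As drawn, C5-C4 forms, O7-C9 forms and C5-O7 breaks. C9-C4 drops to a single bond. The four reacting atoms make a ring of four at the transition state. The amino group stands on C9, and a methyl group stands on C4.

From these structures the forecaster reasoned that the amino group would push electron density onto C4. It pictured C9 as the carbon that could carry positive charge. The forecaster pictured an alkylation at one alkene carbon with the oxygen as an internal leaving group. It expected the oxygen to be captured at the other carbon afterwards. The carbon-oxygen bond of the alcohol was therefore expected to be stretched a good deal at the saddle point. The new carbon-oxygen contact should stay long, the forecaster argued, since the oxygen would have to swing over within a four-membered arrangement. The forecaster judged that one bond near completion and another at its beginning would average out to a central transition state. On the barrier, the forecaster reasoned that nothing is catalysed and that no proton moves. It thought that the cost of breaking a strong bond to a primary carbon would dominate. The nitrogen lone pair was expected to take something off that cost.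

Now the geometry of the saddle point, for which the calculation gives lengths of 2.32 Å for C5-C4 and 2.20 Å for O7-C9 and 2.16 Å for C5-O7 at the transition state. On the two bonds to oxygen: C5-O7 at the transition state, 2.16 Å, is shorter than O7-C9, 2.20 Å. A word on definitions is needed before the electronic description: the charges are IAO charges and the bond orders are of Wiberg's kind, in the IAO basis, at B3LYP-D3(BJ)/def2-SVP on the data set's geometries. On how much each bond has changed: C5-C4 has made 41% of its change in bond order at the transition state, O7-C9 has made 24% of its change in bond order, and C5-O7 has made 57% of its change in bond order. The comparison that the calculation supports for the two bonds to oxygen is this: at the transition state, O7-C9 is less advanced than C5-O7. For the alkene bond the calculation gives a C9-C4 bond order of 1.40 at the transition state. Over the set of bonds, the three forming and breaking bonds have made 41% of their change in bond order on average, and the calculation assigns a synchronicity of 0.80 at the transition state. The charges on the two atoms of the new carbon-oxygen bond show O7 with a charge of -0.77 e at the transition state and C9 with a charge of 0.11 e.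

The energies need their convention: unless something else is named, an energy here is an electronic energy at B3LYP-D3/TZVP in the gas phase, and a barrier is counted from the separate reactants, each as the data set optimised it on its own. The RGD1 data set gives the energies, at B3LYP-D3/TZVP; ours, on the set's geometries, are the bond orders and charges, at B3LYP-D3(BJ)/def2-SVP; the set assigned the saddle point to this reaction with a trained classifier, and it reports no path followed from it at a DFT level. The calculation gives a barrier in electronic energy at B3LYP-D3/TZVP in the gas phase (above the separate reactants, each as the data set optimised it on its own) that comes to 79.3 kcal/mol. For the balance between the two sides it gives a reaction energy of -22.4 kcal/mol in electronic energy at B3LYP-D3/TZVP in the gas phase (between the molecules of the two sides, each as the data set optimised it on its own). The way back has a reverse barrier of 101.7 kcal/mol in electronic energy at B3LYP-D3/TZVP in the gas phase (above the product as the data set optimised it on its own).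

The verdicts can be taken item by item. On the position of the saddle point: the blind forecast that the transition state would be central holds: the transition state is central. On the forming bond to oxygen: the blind forecast of 2.30 Å for O7-C9 at the transition state was 0.10 Å too long, which counts as a hit. On the breaking bond: the forecast of 2.05 Å for C5-O7 was 0.11 Å too short, which counts as a hit. On the barrier: the blind forecast of 62.0 kcal/mol for the barrier in electronic energy at B3LYP-D3/TZVP in the gas phase (above the separate reactants, each as the data set optimised it on its own) was 17.3 kcal/mol too low.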